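`CCC=[C:7]=[O:4].CC(C)[C:1](C)=[C:6]=O`

Two new bonds have to be made: C1-C7 forms and C6-O4 forms. In the same step C1-C6 drops to a single bond and C7-O4 drops to a single bond, and every atom keeps the neighbours it has in the drawn reactants. One molecule is ethylketene, `CCC=[C:7]=[O:4]`. In it C7 is the middle carbon of a run of two double bonds: it is double-bonded to O4 on one side and, on the other, to an unlabelled carbon that carries one hydrogen and the ethyl group. The other molecule is isopropylmethylketene, `CC(C)[C:1](C)=[C:6]=O`. Here C6 is the middle carbon, double-bonded to an unlabelled oxygen and to C1. C1 is the end carbon, and it carries a methyl group and an isopropyl group and no hydrogen. The unlabelled oxygen on C6 and the unlabelled carbon next to C7 gain no new partner in this reaction. The product is `CC/C=[C:7]1\[O:4][C:6](=O)[C@@:1]1(C)C(C)C`. It holds a four-membered ring with one oxygen in it, and that ring is a cyclic ester. Going round the ring, one meets C7, O4, C6 and C1. C6 is the carbonyl carbon of the ester and keeps its unlabelled oxygen as a double bond. O4, which came from ethylketene, is the ring oxygen. C7 keeps its double bond to the unlabelled carbon, which lies outside the ring and still carries the hydrogen and the ethyl group. C1 is a ring carbon with no hydrogen, and it still holds the methyl group and the isopropyl group; the product is drawn with one defined configuration at this atom. A card of this reaction's class is counted over 30 reactions that we have computed ourselves, each with a path that joins its two ends; each is, as drawn, a [2+2] cycloaddition of two ketenes to a 4-alkylidene beta-lactone (the diketene type); all of them pair ketene or a monosubstituted ketene with a disubstituted ketene, come from parent structures in which the group on the end carbon of one ketene and the second group, beside methyl, on the end carbon of the other are varied, and have 11 to 14 non-hydrogen atoms in all. At ωB97M-V/def2-TZVP//B3LYP-D3(BJ)/def2-SVP in the gas phase, all energies are electronic; a barrier counts from the separated molecules. The card's barriers have a median of 16.6 kcal/mol; eight of ten lie between 10.9 kcal/mol and 21.1 kcal/mol. With each member left out in turn, the median of the others misses its barrier by 3.7 kcal/mol on the mean and comes within two kcal/mol for 33% of them. Made without this reaction, the estimate is 16.6 kcal/mol. The calculation gives a barrier of 16.8 kcal/mol. This barrier lies inside the span in which eight of ten of the card's barriers lie. The estimate came out 0.2 kcal/mol too low, a miss smaller than the card's mean error of 3.7 kcal/mol. At the saddle point, for C1-C7 the card's middle eight tenths run from 1.65 Å to 2.11 Å, the card's estimate is 1.91 Å, the calculated length 1.74 Å; for C6-O4 the card's middle eight tenths run from 2.09 Å to 2.48 Å, the card's estimate is 2.35 Å, the calculated length 2.41 Å. By how far its bonds have changed, this is an early transition state.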